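The reaction as drawn is `COC(=O)[N-:4][N+:8](C)=[CH2:3].C[C:1](C=O)=[CH2:7]>>COC(=O)[N:4]1[N:8](C)[CH2:3][C@:1](C)(C=O)[CH2:7]1`. The step drawn here, read from left to right, is a 1,3-dipolar cycloaddition of an azomethine imine to an alkene. Two bonds have to be made, C3-C1 and N4-C7, and in the same step the drawn double bonds C3-N8 and C1-C7 each drop to a single bond. The left side holds two separate molecules. One is the azomethine imine `[CH2:3]=[N+:8](C)[N-:4]C(=O)OC`, in which N8 carries a formal positive charge and N4, its direct neighbour, a formal negative charge. C3 is the methylene end of this dipole, N8 bears a methyl group, and N4 bears a methoxycarbonyl group. The other is the alkene `[CH2:7]=[C:1](C)C=O`, methacrolein, whose C7 is a methylene end and whose C1 bears a methyl group and a formyl group. The new bond C3-C1 joins the methylene end of the dipole to the substituted carbon of the alkene. The new bond N4-C7 joins the negatively charged nitrogen to the methylene end of the alkene. The right side holds a single molecule, `COC(=O)[N:4]1[CH2:7][C@@:1](C)(C=O)[CH2:3][N:8]1C`, a pyrazolidine whose five-membered ring is made up of N4, N8, C3, C1 and C7. It carries no formal charges. C1 is a quaternary ring carbon in the product and a stereocentre, drawn with one configuration. The geometries, the harmonic frequencies and the energies all come from one level, B3LYP-D3(BJ)/def2-SVP in the gas phase; in this class two molecules become one; the two reaction energies told here are taken between the separate, relaxed molecules of the two sides, as the product side's energy less the reactant side's; free energies are for ideal gases at 298.15 K, each species at 1 atm. In electronic energy the reaction energy is -44.1 kcal/mol, in free energy -26.8 kcal/mol: this step's correction comes to +17.3 kcal/mol. By itself the entropy term is +14.0 kcal/mol: of two molecules' translation and rotation only one molecule's is left in the product; beside the entropy term stands +3.3 kcal/mol of zero-point energy and thermal enthalpy. Class aside, over 22,021 computed steps in which two molecules become one, none larger than 28 non-hydrogen atoms, +18.1 kcal/mol is the median correction, and from +16.1 kcal/mol to +19.7 kcal/mol lie four in five; a step of an unknown class can go by this: add 18.1 kcal/mol to its electronic reaction energy, give or take 2.0 kcal/mol. That margin comes from the classes counted, most of them cycloadditions, and does not hold for every class: many steps that join two molecules add only about 15 kcal/mol. Counting this class alone, 238 steps give a median correction of +18.7 kcal/mol, four in five between +17.7 kcal/mol and +19.7 kcal/mol; the step told here stands under that range. With the class known, add 18.7 kcal/mol to a further step's electronic reaction energy to get the one in free energy, with a margin of 1.0 kcal/mol, as far as that range reaches from the median; what the margin covers is the correction's spread, not the error of a reaction energy. For this step the count of molecules alone leads to -26.0 kcal/mol, the calculation to -26.8 kcal/mol: a gap of 0.8 kcal/mol, inside the count's margin of 2.0 kcal/mol. The class's rule, worked likewise: -44.1 kcal/mol plus 18.7 kcal/mol gives -25.4 kcal/mol, 1.4 kcal/mol from the computed -26.8 kcal/mol, outside the class's margin of 1.0 kcal/mol; here the coarser rule comes nearer.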